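`CCC(=O)[C:4]1=[CH:8][O:6][C:9]1(C)C>>CCC(=O)[C:4]([CH:8]=[O:6])=[C:9](C)C`

`C[C:9]1(C)[O:6][CH:8]=[C:4]1c1ccc(Cl)cc1>>C[C:9](C)=[C:4](c1ccc(Cl)cc1)[CH:8]=[O:6]`

The pair shown is made of two reactions of a single class: from left to right as drawn, a four-electron ring opening of a 2H-oxete each time.

Same core in both reactions: on the left-hand side, the propanoyl member and the 4-chlorophenyl member each have a four-membered ring of C4, C8, O6 and C9, with C8-C4 drawn double and two methyl groups on C9. On the right-hand side, that ring is gone, and each member has a formyl group, C8 with O6, attached to C4, and C4 doubly bonded to C9. Bond changes, the same for both: O6-C9 breaks. C8-C4 drops to a single bond. O6-C8 rises to a double bond. C4-C9 rises to a double bond. The one group that is changed sits on C4, on both sides of each reaction, so directly on an atom whose bonds change. In the propanoyl member, it is joined to C4 through its carbonyl carbon, and the right-hand side then has two carbonyl carbons on C4, C8 and that one. In the 4-chlorophenyl member, it is joined to C4 through a ring carbon, and the chlorine stands further off, at the para position of that six-membered ring.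

A reaction energy is, for both members, the difference between the reactant and the product, each at its lowest located minimum, left-hand side subtracted from right-hand side; neither the kind of energy nor the medium changes: each number is an electronic reaction energy in the gas phase; which member has the lower, that is the more negative, reaction energy is said only for differences above 1.0 kcal/mol; reactants and products keep the structures optimised at B3LYP-D3(BJ)/def2-SVP, at whichever level their energy is computed.

The reaction energies at M06-2X/def2-TZVP are -13.4 kcal/mol (the propanoyl member) and -16.3 kcal/mol (the 4-chlorophenyl member), so that the 4-chlorophenyl member lies 2.9 kcal/mol lower.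

The propanoyl member's reaction energy at ωB97M-V/def2-TZVP amounts to -12.9 kcal/mol, the 4-chlorophenyl member's to -16.6 kcal/mol; the 4-chlorophenyl member's reaction energy is the lower of the two, by 3.7 kcal/mol.

Run the 4-chlorophenyl member's reaction forwards and the propanoyl member's backwards, on paper: the energy of that exchange is the 4-chlorophenyl member's reaction energy less the propanoyl member's.

Between M06-2X/def2-TZVP and ωB97M-V/def2-TZVP the shifts in reaction energy are +0.5 kcal/mol for the propanoyl member, -0.3 kcal/mol for the 4-chlorophenyl member; the difference was -2.9 kcal/mol and becomes -3.7 kcal/mol: a change of 0.8 kcal/mol.

From 264 reactions of this class 368 pairs were formed and counted: a reaction energy shifts by 0.3 kcal/mol in the median, a difference by 0.4 kcal/mol (sizes only); eight in ten differences change by 0.8 kcal/mol at most; a lower member is named at M06-2X/def2-TZVP in 296 pairs; at ωB97M-V/def2-TZVP that member stays lower in 280, gives way in none, and the call is too close in 16; that count includes this pair.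

If the pair is a new one of this class, the difference at M06-2X/def2-TZVP serves as the estimate at ωB97M-V/def2-TZVP, to within 0.8 kcal/mol eight times out of ten; the lower member stays the lower in 280 of 296 pairs that can be ranked; here the difference is no steadier than a single reaction energy, whose median shift is 0.3 kcal/mol against 0.4 kcal/mol; what is measured is the change of level, not the error of either level.

Carried over unchanged, this pair's difference would be off by 0.8 kcal/mol, within the 0.8 kcal/mol allowed; at M06-2X/def2-TZVP as at ωB97M-V/def2-TZVP, the lower reaction energy belongs to the 4-chlorophenyl member.

How often such an estimate holds was counted on some computed cases of the class; for further cases it may hold less often.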